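Notes to self on a three-nitrogen ring closure. The forecaster could see the two drawn structures, the list of bonds that change, the method and the medium. It could not see any computed energy, length or bond order.

What the drawings show: the reactant `[H]/[N:6]=[N:7]\[NH:3]/C(C)=N\[H]` is an open chain. The amidine carbon carries a methyl group and is bonded to N3. N3 bears a hydrogen and is linked to N7, which is drawn with a double bond to N6, and N6 ends the chain with a hydrogen. In the product `[H]/N=C(/C)[N@@H+:3]1[N-:7][NH:6]1` the new bond N3-N6 forms, so a three-membered ring of nitrogen atoms closes. As drawn, N3 then carries a formal positive charge and N7 a formal negative charge. No bond breaks and no hydrogen moves.

Now the forecast. The forecaster pictured the step as the lone pair on N3 adding across the nitrogen-nitrogen double bond. It reasoned that a small ring of three nitrogen atoms would force lone pairs close to one another. The forecaster argued that the separated charges of the product would find nothing around them to steady them, so the product should lie high above the reactant. It thought that the conjugation between N3 and the amidine unit would be lost on ring closure, and that N6 would have no substituent to help it take the attack. From such a costly, charge-building closure the forecaster concluded that the barrier should be high. It also expected a late transition state, with the ring almost made and the new contact still longer than a ring bond.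

On to the calculation, geometry first. The optimised saddle point has a single imaginary frequency of 845i cm-1, and the path has a single stage. The closing contact appears there as N3-N6 measuring 1.68 Å at the transition state, against N3-N6 measuring 1.45 Å at the product end of the path. The blind forecast of 1.75 Å for N3-N6 at the transition state is 0.07 Å longer than the calculated value and counts as a hit.

For the electronic side a convention is needed: charges are IAO charges and bond orders are Wiberg bond orders in the IAO basis, at B3LYP-D3(BJ)/def2-SVP. The saddle point shows a bond order of 0.68 for N3-N6 at the transition state and a bond order of 1.22 for N7-N6. In terms of progress, N3-N6 has covered 66% of the way to its product bond order. N3 goes from a charge of -0.22 e on N3 at the reactant end of the path to a charge of -0.04 e on N3 at the transition state. For N6 the pair is a charge of -0.29 e on N6 at the reactant end of the path and a charge of -0.21 e on N6 at the transition state. As to where the saddle point lies on the path: the blind forecast that the transition state would be late holds: the saddle point is late.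

Energies come next, with their convention: barriers are counted from the minimum at the reactant end of the path; unless something else is named they are given in electronic energy, in the gas phase, at M06-2X/def2-TZVP//B3LYP-D3(BJ)/def2-SVP. Between the two ends the computed result is a reaction energy of 71.1 kcal/mol in electronic energy between the minima at the two ends of the path at M06-2X/def2-TZVP//B3LYP-D3(BJ)/def2-SVP in the gas phase. The climb to the saddle point comes out as a barrier of 82.6 kcal/mol in electronic energy above the minimum at the reactant end of the path at M06-2X/def2-TZVP//B3LYP-D3(BJ)/def2-SVP in the gas phase. Set against that number, the blind forecast of 48.0 kcal/mol for the barrier in electronic energy above the minimum at the reactant end of the path at M06-2X/def2-TZVP//B3LYP-D3(BJ)/def2-SVP in the gas phase lies 34.6 kcal/mol under the calculated value.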